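`C[CH2:9][OH:3].COc1ccccc1C[CH:4]=[O:6]`

C9 bears a methyl group, the hydroxyl oxygen O3 and the hydrogen H9, while C4 is an aldehyde carbon, double-bonded to O6 and joined to a methylene group that leads to a benzene ring with a methoxy group on the neighbouring ring position. Drawn in full, the step is `C[CH2:9][OH:3].COc1ccccc1C[CH:4]=[O:6]>>C[CH:9]=[O:3].COc1ccccc1C[CH2:4][OH:6]`. The step drawn here, read from left to right, is an uncatalysed transfer of two hydrogens from an alcohol to a carbonyl group. H9-C9 and O3-H3 break, H9-C4 and H3-O6 form, C9-O3 rises to a double bond, and C4-O6 drops to a single bond.

The forecaster pictured the two transfers as coupled in one cyclic transition state. It expected a hydride to move to C4 and a proton to move to O6. It expected considerable charge separation between the two fragments. The forecaster judged the transfer demanding since no metal centre or acid would polarise the carbonyl group. For the energy of reaction, the forecaster reasoned that the two sides were nearly symmetric. The forecaster argued that the methyl group on C9 and the ortho-methoxybenzyl group on C4 would roughly compensate. The forecaster thought the aryl-substituted aldehyde had a slightly weaker carbonyl stabilisation, so reducing it should be marginally favourable. It expected an almost thermoneutral reaction, slightly downhill.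

The first question is how high the saddle point lies. The setting, unless another is named: electronic energy, ωB97M-V/def2-TZVP//B3LYP-D3(BJ)/def2-SVP, the gas phase, with a barrier measured from the separated molecules. The calculation finds a barrier of 27.0 kcal/mol above the separated molecules, in electronic energy at ωB97M-V/def2-TZVP//B3LYP-D3(BJ)/def2-SVP in the gas phase. The blind forecast of 46.0 kcal/mol for the barrier in electronic energy above the separated molecules at ωB97M-V/def2-TZVP//B3LYP-D3(BJ)/def2-SVP in the gas phase proved 19.0 kcal/mol too high. The same saddle point can be quoted in other kinds of energy. The zero-point correction brings a barrier of 24.5 kcal/mol above the separated molecules, in electronic energy with zero-point energy at ωB97M-V/def2-TZVP//B3LYP-D3(BJ)/def2-SVP in the gas phase. Enthalpy then gives a barrier of 23.7 kcal/mol above the separated molecules, in enthalpy at ωB97M-V/def2-TZVP//B3LYP-D3(BJ)/def2-SVP in the gas phase. Free energy then yields a barrier of 36.5 kcal/mol above the separated molecules, in free energy (harmonic, 1 atm) at ωB97M-V/def2-TZVP//B3LYP-D3(BJ)/def2-SVP in the gas phase. The treatment of low modes after Grimme gives each vibration an entropy between that of a harmonic oscillator and that of a free rotor, closer to the rotor the softer the vibration, while zero-point energy and enthalpy stay harmonic. That treatment brings a barrier of 37.6 kcal/mol above the separated molecules, in free energy (low modes after Grimme, 1 atm) at ωB97M-V/def2-TZVP//B3LYP-D3(BJ)/def2-SVP in the gas phase. A change of standard state gives a barrier of 34.6 kcal/mol above the separated molecules, in free energy (harmonic, 1 M) at ωB97M-V/def2-TZVP//B3LYP-D3(BJ)/def2-SVP in the gas phase. The low-mode treatment at that standard state gives a barrier of 35.7 kcal/mol above the separated molecules, in free energy (low modes after Grimme, 1 M) at ωB97M-V/def2-TZVP//B3LYP-D3(BJ)/def2-SVP in the gas phase.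

The count also has a second starting point, the pair of molecules held together at the reactant end of the path. From there the saddle point stands at a barrier of 34.9 kcal/mol above the complex of the two partners, in electronic energy at ωB97M-V/def2-TZVP//B3LYP-D3(BJ)/def2-SVP in the gas phase. In free energy the same zero gives a barrier of 32.4 kcal/mol above the complex of the two partners, in free energy (harmonic, 1 M) at ωB97M-V/def2-TZVP//B3LYP-D3(BJ)/def2-SVP in the gas phase. Counted from the complex of the two partners the barrier in electronic energy at B3LYP-D3(BJ)/def2-SVP in the gas phase is 12.6 kcal/mol higher than counted from the separated molecules. The depth of the complex is no sharp number here: in a double-zeta basis close partners borrow each other's basis functions, and that lowers both the complex and the transition state by a few kcal/mol against the separated molecules.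

What remains is where the step leads. The step has a -1.9 kcal/mol reaction energy between the separate, relaxed molecules of the two sides, in electronic energy at ωB97M-V/def2-TZVP//B3LYP-D3(BJ)/def2-SVP in the gas phase. The blind forecast of -1.0 kcal/mol for the reaction energy in electronic energy between the separate, relaxed molecules of the two sides at ωB97M-V/def2-TZVP//B3LYP-D3(BJ)/def2-SVP in the gas phase proved 0.9 kcal/mol too high, which counts as a hit. The path shows a -0.3 kcal/mol reaction energy between the minima at the two ends of the path, in electronic energy at ωB97M-V/def2-TZVP//B3LYP-D3(BJ)/def2-SVP in the gas phase. The reaction has a 0.3 kcal/mol reaction energy between the minima at the two ends of the path, in electronic energy at B3LYP-D3(BJ)/def2-SVP in the gas phase.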